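Trust nothing but the drawing to begin with: `COC(=O)[C:4](/[CH:7]=[CH:2]/C1OCCO1)=[N+:9]=[N-:1]>>COC(=O)[C:4]1=[CH:7][C@H:2](C2OCCO2)[N:1]=[N:9]1`. What does it actually show? C4 carries the methyl ester group and the two nitrogens of the diazo unit, with N9 bound to C4 and N1 at the end of the chain. C4 also carries C7, a carbon with one hydrogen on it. C7 is doubly bonded to C2, and C2 holds one hydrogen and the dioxolane ring. Nothing on the left links N1 to C2. On the right of the arrow N1 is bonded to C2, so a ring closes. The step drawn here, read from left to right, is a 1,5-electrocyclisation of a vinyldiazo compound to a 3H-pyrazole.

The new ring in the drawn product holds five atoms, and the dioxolane ring stands on it unchanged. The plus charge drawn on N9 and the minus charge drawn on N1 are absent from the right-hand side. The ester group stays on C4. From the drawing alone: C2-N1 forms, C7-C4 rises to a double bond, C2-C7 and C4-N9 drop to single bonds.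

Any figure needs its convention. Energies are given in electronic energy at B3LYP-D3(BJ)/def2-SVP in the gas phase, unless something else is named, and a barrier is counted from the minimum at the reactant end of the path. Also, by bond order is meant the Wiberg bond order in the IAO basis, by charge the IAO charge.

C2 and N1 are the atoms to watch, the two ends of the new bond. How far apart do they stand on the climb? 24% into the stretch of the path in which the bonds change, the electronic energy at B3LYP-D3(BJ)/def2-SVP in the gas phase stands at 27.0 kcal/mol above the minimum at the reactant end of the path; C2-N1 is 2.37 Å long (bond order 0.23).

How high is the top of the path, then? The calculation gives a barrier in electronic energy above the minimum at the reactant end of the path at B3LYP-D3(BJ)/def2-SVP in the gas phase that comes to 29.8 kcal/mol. Beside it stands a barrier in electronic energy above the minimum at the reactant end of the path at ωB97M-V/def2-TZVP//B3LYP-D3(BJ)/def2-SVP in the gas phase that comes to 29.9 kcal/mol.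

Where does the transition state lie? The transition state lies at 43% of the stretch of the path in which the bonds change. And judged by the bonds? Judged by how far the bond changes have come, the transition state is central. At what point of the path is C2-N1 half changed? C2-N1 is half changed at 49% of the stretch of the path in which the bonds change. How many stages does the path take? The path runs in one stage.

How long is C2-N1 on the far side of the transition state? 73% into the stretch of the path in which the bonds change, the electronic energy at B3LYP-D3(BJ)/def2-SVP in the gas phase stands at 23.2 kcal/mol above the minimum at the reactant end of the path; C2-N1 is 1.82 Å long (bond order 0.79). At 73% of that stretch the path is not yet at its end: the energy there lies 21.7 kcal/mol above the minimum at the product end of the path. The calculation assigns the step as drawn a reaction energy in electronic energy between the minima at the two ends of the path at B3LYP-D3(BJ)/def2-SVP in the gas phase that comes to 1.5 kcal/mol. B3LYP-D3(BJ)/def2-SVP puts this step's reaction energy too high: on the same geometries ωB97M-V/def2-TZVP gives -6.2 kcal/mol. In electronic energy the path therefore ends below its start, not above.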